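The ester `C[C:5](=[O:7])[O:1][C@H:4]([CH2:8][N+](=O)[O-])C(C)(C)C` carries its reacting atoms on two neighbouring carbons: C4 bears a tert-butyl group and the acetate oxygen O1, and C8 bears a nitro group and the hydrogen H8. Within the acetate, C5 links O1 to the carbonyl oxygen O7. The step under discussion is `CC(C)(C)[C@H:4]([O:1][C:5](C)=[O:7])[CH2:8][N+](=O)[O-]>>C[C:5]([OH:7])=[O:1].CC(C)(C)/[CH:4]=[CH:8]/[N+](=O)[O-]`. The step drawn here, read from left to right, is an ester pyrolysis (syn elimination of an acid from a carboxylic or carbonic ester). As drawn, H8-O7 forms, while H8-C8 and C4-O1 break; C8-C4 rises to a double bond, O1-C5 rises to a double bond, and C5-O7 drops to a single bond. The reacting atoms form a ring of six at the transition state.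

The forecaster reasoned that the nitro group would make H8 acidic. It reasoned that this group would also ease the negative character developing at C8. The forecaster expected partial positive character at C4, with some support from the tert-butyl group. It concluded that both ends of the transition state would be helped and that the barrier would be lowered. For the overall change, the forecaster reasoned that splitting one molecule into two would be uphill in electronic energy. It expected conjugation between the new double bond and the nitro group to trim that cost. The trans arrangement should trim it as well.

Energies are given in electronic energy at ωB97M-V/def2-TZVP//B3LYP-D3(BJ)/def2-SVP in the gas phase and a barrier is counted from the reactant at its lowest located minimum, unless something else is named. The calculation places the saddle point at a barrier of 40.2 kcal/mol above the reactant at its lowest located minimum, in electronic energy at ωB97M-V/def2-TZVP//B3LYP-D3(BJ)/def2-SVP in the gas phase. The blind forecast of 36.0 kcal/mol for the barrier in electronic energy above the reactant at its lowest located minimum at ωB97M-V/def2-TZVP//B3LYP-D3(BJ)/def2-SVP in the gas phase was 4.2 kcal/mol too low.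

The first correction brings a barrier of 36.7 kcal/mol above the reactant at its lowest located minimum, in electronic energy with zero-point energy at ωB97M-V/def2-TZVP//B3LYP-D3(BJ)/def2-SVP in the gas phase. Going from electronic energy to electronic energy with zero-point energy at B3LYP-D3(BJ)/def2-SVP in the gas phase lowers the barrier, counted from the reactant at its lowest located minimum, by 3.5 kcal/mol. The enthalpy of activation is the enthalpy difference between the transition state and the reactant, which adds thermal energy to the electronic and zero-point terms. Its value appears as a barrier of 36.4 kcal/mol above the reactant at its lowest located minimum, in enthalpy at ωB97M-V/def2-TZVP//B3LYP-D3(BJ)/def2-SVP in the gas phase. The next kind of energy yields a barrier of 37.5 kcal/mol above the reactant at its lowest located minimum, in free energy (harmonic, 1 atm) at ωB97M-V/def2-TZVP//B3LYP-D3(BJ)/def2-SVP in the gas phase. A separate treatment of the low modes yields a barrier of 37.0 kcal/mol above the reactant at its lowest located minimum, in free energy (low modes after Grimme, 1 atm) at ωB97M-V/def2-TZVP//B3LYP-D3(BJ)/def2-SVP in the gas phase. With the other standard state, the harmonic treatment stands at a barrier of 37.5 kcal/mol above the reactant at its lowest located minimum, in free energy (harmonic, 1 M) at ωB97M-V/def2-TZVP//B3LYP-D3(BJ)/def2-SVP in the gas phase. The low-mode treatment then stands at a barrier of 37.0 kcal/mol above the reactant at its lowest located minimum, in free energy (low modes after Grimme, 1 M) at ωB97M-V/def2-TZVP//B3LYP-D3(BJ)/def2-SVP in the gas phase.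

The count may also begin elsewhere, and the path itself offers a barrier of 37.1 kcal/mol above the minimum at the reactant end of the path, in electronic energy at ωB97M-V/def2-TZVP//B3LYP-D3(BJ)/def2-SVP in the gas phase.

The step ends with a reaction energy of 7.5 kcal/mol between the minima at the two ends of the path, in electronic energy at ωB97M-V/def2-TZVP//B3LYP-D3(BJ)/def2-SVP in the gas phase. The geometry method gives a reaction energy of 6.6 kcal/mol between the minima at the two ends of the path, in electronic energy at B3LYP-D3(BJ)/def2-SVP in the gas phase. Full separation brings a reaction energy of 16.6 kcal/mol between the separate, relaxed molecules of the two sides, in electronic energy at ωB97M-V/def2-TZVP//B3LYP-D3(BJ)/def2-SVP in the gas phase. The blind forecast of 9.0 kcal/mol for the reaction energy in electronic energy between the separate, relaxed molecules of the two sides at ωB97M-V/def2-TZVP//B3LYP-D3(BJ)/def2-SVP in the gas phase was 7.6 kcal/mol too low.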